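`C[C:4](=[CH2:8])[CH2:5][O:2][S@@:7](=O)C(F)F`

Five atoms form the ring in which the bonds change: S7, O2, C5, C4 and C8. A sceptic starts from what is drawn, and the step is `C[C:4](=[CH2:8])[CH2:5][O:2][S@@:7](=O)C(F)F>>C[C:4]([CH2:8][S:7](=O)(C(F)F)=[O:2])=[CH2:5]`. Read around the ring, C8-S7 forms and C5-O2 breaks. C4-C5 rises to a double bond, C8-C4 drops to a single bond, and O2-S7 gains double-bond character. The difluoromethyl group stays on S7, and the methyl group stays on C4. The step drawn here, read from left to right, is a [2,3] rearrangement of an allyl sulfinate to an allyl sulfone.

How high is the saddle point? A careful reader asks what the word barrier refers to here. Which kind of energy is meant, and counted from where? Does one saddle point carry one number, or several, and how far apart do they lie?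

Those choices have to be fixed before any energy is quoted: unless something else is named, barriers are counted from the reactant at its lowest located minimum and given in electronic energy, in the gas phase, at ωB97M-V/def2-TZVP//B3LYP-D3(BJ)/def2-SVP. On that convention the calculation finds a barrier that comes to 36.6 kcal/mol in electronic energy above the reactant at its lowest located minimum at ωB97M-V/def2-TZVP//B3LYP-D3(BJ)/def2-SVP in the gas phase. What has to be known next is the effect of the vibrations at their zero point. With that term the saddle point carries a barrier that comes to 35.3 kcal/mol in electronic energy with zero-point energy above the reactant at its lowest located minimum at ωB97M-V/def2-TZVP//B3LYP-D3(BJ)/def2-SVP in the gas phase. And once thermal terms enter? Enthalpy brings a barrier that comes to 35.0 kcal/mol in enthalpy above the reactant at its lowest located minimum at ωB97M-V/def2-TZVP//B3LYP-D3(BJ)/def2-SVP in the gas phase.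

Free energy needs its treatment and its reference named as well. The harmonic treatment yields a barrier that comes to 35.9 kcal/mol in free energy (harmonic, 1 atm) above the reactant at its lowest located minimum at ωB97M-V/def2-TZVP//B3LYP-D3(BJ)/def2-SVP in the gas phase. What of the low modes, handled on their own? Here the saddle point has a barrier that comes to 35.6 kcal/mol in free energy (low modes after Grimme, 1 atm) above the reactant at its lowest located minimum at ωB97M-V/def2-TZVP//B3LYP-D3(BJ)/def2-SVP in the gas phase.

One choice remains open. The standard state of a free energy for a dissolved species is the fixed reference concentration at which that species is counted. Does this choice touch the number? The harmonic treatment then gives a barrier that comes to 35.9 kcal/mol in free energy (harmonic, 1 M) above the reactant at its lowest located minimum at ωB97M-V/def2-TZVP//B3LYP-D3(BJ)/def2-SVP in the gas phase. With the low modes after Grimme, the answer is a barrier that comes to 35.6 kcal/mol in free energy (low modes after Grimme, 1 M) above the reactant at its lowest located minimum at ωB97M-V/def2-TZVP//B3LYP-D3(BJ)/def2-SVP in the gas phase.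

Where does the step lead? The step shows a reaction energy that comes to -7.9 kcal/mol in electronic energy between the minima at the two ends of the path at ωB97M-V/def2-TZVP//B3LYP-D3(BJ)/def2-SVP in the gas phase. The step has a reaction energy that comes to 4.7 kcal/mol in electronic energy between the minima at the two ends of the path at B3LYP-D3(BJ)/def2-SVP in the gas phase.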